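I start with the drawing: `[CH:4]#[CH:1].c1ccc2c(c1)O[BH:8]O2>>c1ccc2c(c1)O[B:8]([CH:4]=[CH2:1])O2`. On the left, C4 and C1 are joined by a triple bond, and each carries one hydrogen and nothing else. B8 carries H8 and two oxygens. Those oxygens close a five-membered ring with B8 and two carbons of a benzene ring. On the right, C4 carries B8 and C1 bears two hydrogens, one of them the former H8. So C4-B8 forms, C1-H8 forms and B8-H8 breaks. That makes two bonds formed and one broken. C4-C1 is triple on the left and double on the right. I settle that and name the step.

The step drawn here, read from left to right, is a hydroboration of an alkyne by a free monomeric borane, boron and hydrogen adding to one side over four centres.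

Now the energy. The saddle point and the minima on both sides were optimised at B3LYP-D3(BJ)/def2-SVP. Every other level is a single point on those geometries. How high is the barrier at the geometry's own level? What does each other level do to that number? And what does the whole step release at each level? I need the convention before I touch any of this. The level is B3LYP-D3(BJ)/def2-SVP in the gas phase and the energies are given in electronic energy, unless something else is named; a barrier is counted from the separated molecules.

Shifts come first, one functional after another. Set against B3LYP-D3(BJ)/def2-SVP, B3LYP/def2-SVP//B3LYP-D3(BJ)/def2-SVP raises the barrier, counted from the separated molecules, by 3.9 kcal/mol, both in electronic energy in the gas phase. I note that and go on. Set against B3LYP-D3(BJ)/def2-SVP, PBE0-D3(BJ)/def2-TZVP//B3LYP-D3(BJ)/def2-SVP lowers the barrier, counted from the separated molecules, by 2.4 kcal/mol, both in electronic energy in the gas phase. Now the next name on my list. Set against B3LYP-D3(BJ)/def2-SVP, M06-2X/6-31G(d)//B3LYP-D3(BJ)/def2-SVP raises the barrier, counted from the separated molecules, by 1.2 kcal/mol, both in electronic energy in the gas phase. That leaves one functional with two basis sets, and I take them in turn. Set against B3LYP-D3(BJ)/def2-SVP, ωB97X-D/def2-SVP//B3LYP-D3(BJ)/def2-SVP lowers the barrier, counted from the separated molecules, by 1.6 kcal/mol, both in electronic energy in the gas phase. For its partner, set against B3LYP-D3(BJ)/def2-SVP, ωB97X-D/6-311+G(d,p)//B3LYP-D3(BJ)/def2-SVP raises the barrier, counted from the separated molecules, by 2.5 kcal/mol, both in electronic energy in the gas phase.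

Now the barriers themselves, in the same order. I begin at the geometry's own level, where the calculation gives a barrier in electronic energy above the separated molecules at B3LYP-D3(BJ)/def2-SVP in the gas phase that comes to 30.1 kcal/mol. Next comes a barrier in electronic energy above the separated molecules at B3LYP/def2-SVP//B3LYP-D3(BJ)/def2-SVP in the gas phase that comes to 34.0 kcal/mol. I write down a barrier in electronic energy above the separated molecules at PBE0-D3(BJ)/def2-TZVP//B3LYP-D3(BJ)/def2-SVP in the gas phase that comes to 27.7 kcal/mol. The computed list goes on with a barrier in electronic energy above the separated molecules at M06-2X/6-31G(d)//B3LYP-D3(BJ)/def2-SVP in the gas phase that comes to 31.3 kcal/mol. Then I have a barrier in electronic energy above the separated molecules at ωB97X-D/def2-SVP//B3LYP-D3(BJ)/def2-SVP in the gas phase that comes to 28.5 kcal/mol. The list closes with a barrier in electronic energy above the separated molecules at ωB97X-D/6-311+G(d,p)//B3LYP-D3(BJ)/def2-SVP in the gas phase that comes to 32.6 kcal/mol.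

One question is left: what separates the two sides of the drawing, the two starting molecules and the one product? I keep the same order of levels. I open with a -55.7 kcal/mol reaction energy in electronic energy between the separate, relaxed molecules of the two sides at B3LYP-D3(BJ)/def2-SVP in the gas phase. Next comes a -52.7 kcal/mol reaction energy in electronic energy between the separate, relaxed molecules of the two sides at B3LYP/def2-SVP//B3LYP-D3(BJ)/def2-SVP in the gas phase. Then I have a -56.3 kcal/mol reaction energy in electronic energy between the separate, relaxed molecules of the two sides at PBE0-D3(BJ)/def2-TZVP//B3LYP-D3(BJ)/def2-SVP in the gas phase. I add a -53.6 kcal/mol reaction energy in electronic energy between the separate, relaxed molecules of the two sides at M06-2X/6-31G(d)//B3LYP-D3(BJ)/def2-SVP in the gas phase. The pair with the two basis sets remains, and I write down a -56.8 kcal/mol reaction energy in electronic energy between the separate, relaxed molecules of the two sides at ωB97X-D/def2-SVP//B3LYP-D3(BJ)/def2-SVP in the gas phase and a -52.8 kcal/mol reaction energy in electronic energy between the separate, relaxed molecules of the two sides at ωB97X-D/6-311+G(d,p)//B3LYP-D3(BJ)/def2-SVP in the gas phase.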